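How high is the barrier for this rearrangement, and how close can somebody get to the answer from the structures alone?

Let us begin with what the forecaster could see, and what not. The forecaster saw the structures and the list of bonds that change, and it saw no number from the calculation. This is the reaction as it was drawn: `C[CH2:3][CH2:5][N:1]=[O:7]>>C[CH2:3][N+:1]([O-:7])=[CH2:5]`.

Read the labels with care. On the left, C5 is bonded to C3 and to N1, C3 carries the methyl group, and N1 is double-bonded to O7. On the right, C3 is bonded to N1, and C5 is bonded to N1 alone among the labelled atoms. N1 carries a positive formal charge and O7 a negative one. So the carbon C3 travels with its methyl group from C5 to N1. The C3-N1 bond forms and the C5-C3 bond breaks. N1-O7 drops to a single bond, and C5-N1 rises to a double bond.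

The forecaster reasoned that all of this should happen in one concerted shift through a ring of three atoms. It pictured C3 partly bonded to both C5 and N1 at the transition state. The forecaster argued that the barrier should come from a strong carbon-carbon single bond that must be cleaved, with no cationic or radical centre at the receiving atom to pull the group across. The forecaster thought that a plain primary alkyl group could offer the bridge no real help. The forecaster judged that the product should sit near or somewhat below the reactant in energy. The forecaster concluded that the transition state should be central. It pictured a bridge close to symmetric. The forecaster reasoned that the forming C3-N1 bond should stay slightly longer than the breaking C5-C3 bond, because N1 would be a poor acceptor until the nitrogen-oxygen bond had shifted its electrons toward O7.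

Now to the calculation. Barriers are counted from the minimum at the reactant end of the path; unless something else is named they are given in electronic energy, in the gas phase, at B3LYP-D3(BJ)/def2-SVP.

Take the height of the climb. For this shift the calculation arrives at a barrier in electronic energy above the minimum at the reactant end of the path at B3LYP-D3(BJ)/def2-SVP in the gas phase that comes to 55.8 kcal/mol. The blind forecast of 55.0 kcal/mol for the barrier in electronic energy above the minimum at the reactant end of the path at B3LYP-D3(BJ)/def2-SVP in the gas phase lies 0.8 kcal/mol under the calculated value and counts as a hit. The step as a whole carries a -5.2 kcal/mol reaction energy in electronic energy between the minima at the two ends of the path at B3LYP-D3(BJ)/def2-SVP in the gas phase.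

Next come the two bonds that carry the shift. The optimised structures have C5-C3 at 1.53 Å at the reactant end of the path and C5-C3 at 2.25 Å at the transition state. The forecast of 1.95 Å for C5-C3 is 0.30 Å shorter than the calculated value. For the new bond, the path has C3-N1 at 1.50 Å at the product end of the path and C3-N1 at 2.09 Å at the transition state. The forecast of 2.05 Å for C3-N1 is 0.04 Å shorter than the calculated value and counts as a hit. The guess that C3-N1 would stay slightly longer than C5-C3 does not hold: at the transition state it is the shorter of the two.

One definition comes in here: bond orders are Wiberg bond orders in the IAO basis and charges are IAO charges. The migrating carbon is assigned a charge of -0.22 e on C3 at the reactant end of the path and a charge of -0.15 e on C3 at the transition state. Its new neighbour comes with a charge of 0.08 e on N1 at the reactant end of the path and a charge of 0.07 e on N1 at the transition state.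

What remains is the look of the transition state. The computed structure has a C3-N1 bond order of 0.31 and a C5-C3 bond order of 0.37. Around the nitrogen it has an N1-O7 bond order of 1.49 and a C5-N1 bond order of 1.44. C3-N1 has covered 33% of the way to its product bond order, and C5-C3 has covered 63% of the way to its product bond order. At the transition state, C3-N1 is less advanced than C5-C3. On average the two forming and breaking bonds stand at 48% of their change in bond order at the transition state, and the calculation reports a synchronicity of 0.69 at the transition state. The path has a single stage. The blind forecast that the transition state would be central holds: the transition state is central.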